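Bonds to make and break, read off `FC(F)(F)[C:7]1=[C:5](C(F)(F)F)[C@:2]2(c3ccccc3Cl)O[C@H:9]1[CH:8]=[CH:6]2>>FC(F)(F)[C:7]#[C:5]C(F)(F)F.Clc1ccccc1-[c:2]1o[cH:9][cH:8][cH:6]1`: C2-C5 and C9-C7 have to break, and no bond forms between atoms that start out unbonded. As drawn, from left to right, this step is a retro-Diels-Alder loss of an alkyne from a 7-oxanorbornadiene to a furan.

The reactant is a single bicycle. Its six-membered carbon ring runs C2, C5, C7, C9, C8, C6, and one oxygen bridges C2 and C9, which makes those two carbons the bridgeheads. The ring holds two carbon-carbon double bonds, C7-C5 and C6-C8.

Now what stands on each reacting atom. C2 is bonded to the oxygen, C5, C6 and an ortho-chlorophenyl group, and carries no hydrogen. The chlorine is on the aryl carbon next to the one bonded to C2. C9 is bonded to the oxygen, C7, C8 and one hydrogen. So one bridgehead bears the aryl group and the other bears hydrogen. C5 and C7 each bear a trifluoromethyl group and no hydrogen. C6 and C8 each bear one hydrogen.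

Both breaking bonds run from a bridgehead into the alkene that carries the trifluoromethyl groups: C2-C5 on the aryl side, C9-C7 on the hydrogen side. The other ring bonds change order: C7-C5 rises to a triple bond, C2-C6 and C8-C9 each rise to a double bond, and C6-C8 drops to a single bond. The two carbon-oxygen bonds stay in place.

New in the products are an alkyne with a trifluoromethyl group at each end and the aromaticity of the five-membered ring of the oxygen, C2, C6, C8 and C9.

The geometries come from B3LYP-D3(BJ)/def2-SVP; the barriers, electronic energies in the gas phase, count from the reactant at its lowest located minimum. At B3LYP-D3(BJ)/def2-SVP this step's barrier is 30.8 kcal/mol, at ωB97M-V/def2-TZVP 37.3 kcal/mol: a move by +6.5 kcal/mol. Over 153 steps of the class, computed alike, that change has a median of +5.4 kcal/mol; its middle eight tenths run from +3.9 kcal/mol to +7.1 kcal/mol: this step lies inside that span. What to allow for on a next step of this class computed alike: 1.7 kcal/mol around the barrier at B3LYP-D3(BJ)/def2-SVP with the class's median added, as in eight of ten or more of these steps. On this step itself 30.8 kcal/mol with the median added gives 36.2 kcal/mol, 1.1 kcal/mol from the 37.3 kcal/mol at ωB97M-V/def2-TZVP: within that allowance.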